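I take the drawing as it stands: `c1(cc(ccc1)-c1ccc(c(c1C(=O)NCC1=CC[N:4](CCC[CH2:8][Br:6])C[C@@H]1C)F)Cl)Cl>>C1=C(CNC(c2c(-c3cc(ccc3)Cl)ccc(c2F)Cl)=O)[C@H](C[N+:4]2(C1)CCC[CH2:8]2)C.[Br-:6]`.

What happens here is a displacement of bromide by an amine of the same chain, which closes a ring.

The forecaster thought of charge at once: a neutral molecule would become an ion pair. The drawing gives me the bonds. N4-C8 forms. C8-Br6 breaks. The product gains a new five-membered ring. Bromide leaves as the anion.

Now the barrier. The forecaster reasoned that charge separation would be expensive in the gas phase. It expected a high price for the departing bromide. The forecaster thought that a fairly basic nitrogen should help. It thought that an open carbon at C8 should help too. It judged bromide a good leaving group. The forecaster reasoned that a large, polarizable molecule would spread the developing charge. It assumed that electrostatic attraction would keep the ion pair close.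

Then the costs. The forecaster argued that the tether would bend the approach at C8 and add a charge on the barrier. It reasoned that only a few chain rotations would be frozen, at a small price in free energy. It thought that the two ring arms on the nitrogen would add a further price. The forecaster concluded with one figure for the barrier.

Then the lengths. The forecaster reasoned that the product would be poorly stabilised in the gas phase, so the transition state should lie late. It expected a heavily stretched C8-Br6. It expected a fairly short N4-C8, though the ring might keep it slightly open.

I commit to those items and turn to the calculation.

The neural network potential OrbMol v2 gave energies and geometries.

Barriers count from the reactant-side minimum, as gas-phase free energy (298 K, 1 atm, low modes treated after Grimme).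

How high is the climb? The step carries a 16.5 kcal/mol barrier. The blind guess of 24.0 kcal/mol for the barrier lay 7.5 kcal/mol too high. A single initial conformer stands behind the barrier.

What separates the two sides of the step? The balance is a reaction energy of -6.7 kcal/mol from one end of the path to the other, the products lying together as an ion pair.

How far have the two bonds changed at the transition state? The bond orders are Wiberg's, from GFN2-xTB. The picture there has N4-C8 with a bond order of 0.29 at the saddle and C8-Br6 with a bond order of 0.57. These bond orders put the transition state earlier than the late one that the forecaster expected.

Now the lengths, one bond at a time. I begin with the bond that breaks. In the reactant I read C8-Br6 measuring 1.96 Å at the path's reactant end. The saddle point has a C8-Br6 separation of 2.46 Å at the saddle point. The guess of 2.58 Å for C8-Br6 proved 0.12 Å too long.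

I go on to the bond that forms. The product gives N4-C8 of length 1.51 Å at the product end. The saddle point gives N4-C8 at 2.11 Å at the transition state. The forecast of 2.02 Å for N4-C8 turned out 0.09 Å too short. The potential imitates ωB97M-V/def2-TZVPD.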